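A chlorine atom and an aldehyde group on the same alkene carbon, and a ring alkene as the partner: that much can be read from `Cl[C:4](=[CH2:7])[CH:8]=[O:6].C1C[CH:3]=[CH:1]1>>Cl[C:4]1=[CH:8][O:6][C@@H:3]2CC[C@@H:1]2[CH2:7]1`. As drawn, from left to right, this step is a hetero-Diels-Alder reaction of a heterodiene with an alkene. The heterodiene is `[CH2:7]=[C:4](Cl)[CH:8]=[O:6]`, a chain of three carbons closed by an oxygen. C7 is a methylene end, double-bonded to C4. C4 carries the chlorine and is singly bonded to C8. C8 carries one hydrogen and is double-bonded to O6. The chlorine therefore stands on an inner atom of the heterodiene, and neither end bears it: C7 has its two hydrogens, and O6 has no other substituent.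

The alkene is `[CH:3]1=[CH:1]CC1`, a four-membered carbon ring with one double bond, C1-C3. C1 and C3 each carry one hydrogen and one ring methylene group, and the two ring methylene groups are bonded to each other. Neither alkene carbon bears any other substituent.

Two bonds form: C7-C1 joins the methylene end of the heterodiene to one alkene carbon, and O6-C3 joins the oxygen to the other. C1-C3 drops to a single bond. C7-C4 drops to a single bond, and C8-O6 drops to a single bond as well. C4-C8 rises to a double bond.

The product `Cl[C:4]1=[CH:8][O:6][C@@H:3]2CC[C@@H:1]2[CH2:7]1` has a new six-membered ring that contains the oxygen and shares C1 and C3 with the four-membered ring. The chlorine on C4 now stands on a ring double bond, and the other carbon of that double bond, C8, bears O6.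

Counted from the separated molecules: electronic energies, gas phase, geometries from B3LYP-D3(BJ)/def2-SVP throughout. This step's barrier is 11.9 kcal/mol at B3LYP-D3(BJ)/def2-SVP and 15.5 kcal/mol at B3LYP-D3(BJ)/def2-TZVP: it moves by +3.6 kcal/mol. In its class, 153 steps computed alike, the same change comes to +3.8 kcal/mol in the median and to between +3.0 kcal/mol and +4.5 kcal/mol in eight of ten: this step lies inside that span. A next step of this class computed alike: its barrier at B3LYP-D3(BJ)/def2-SVP plus the class's median, give or take 0.8 kcal/mol, is what to expect at B3LYP-D3(BJ)/def2-TZVP: it held in eight of ten or more of these steps. For this step too the sum came within the allowance: 15.7 kcal/mol, 0.2 kcal/mol from its barrier at B3LYP-D3(BJ)/def2-TZVP.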